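Study notes on the regiochemistry of this ring closure. Start with the drawn partners, `C=C/[CH:1]=[N+:5](\C)[CH2-:8]` and `CCOC[C:2]#[CH:7]`. In the first, C1 bears a vinyl group and one hydrogen, and C8 is a bare methylene end with the formal negative charge. N5 stands between them, bears a methyl group, has the formal positive charge and is double-bonded to C1. In the second, C2 bears the ethoxymethyl group, C7 bears one hydrogen, and a triple bond joins C2 to C7. Each partner thus brings one substituted and one unsubstituted reacting carbon.

Two pairings are possible. Joining the two substituted carbons gives the substituted carbon at substituted carbon path, `C=C/[CH:1]=[N+:5](\C)[CH2-:8].CCOC[C:2]#[CH:7]>>C=C[C@@H:1]1[N:5](C)[CH2:8][CH:7]=[C:2]1COCC`: C1-C2 forms and C8-C7 forms. Crossing the pairs gives the substituted carbon at unsubstituted carbon path, `C=C/[CH:1]=[N+:5](\C)[CH2-:8].CCOC[C:2]#[CH:7]>>C=C[C@H:1]1[N:5](C)[CH2:8][C:2](COCC)=[CH:7]1`: C1-C7 forms and C8-C2 forms. Either product is a ring of five atoms with one nitrogen, and C1-N5 drops to a single bond and C2-C7 to a double bond on both paths. In the first product C1 and C2 are ring neighbours, with the vinyl and ethoxymethyl groups on adjacent ring atoms. In the second product C7 lies between C1 and C2.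

Next, the reasoning from the structures alone. The forecaster reasoned that the vinyl group on C1 would leave the larger donor coefficient on C8. The forecaster reasoned that the ether-bearing alkyne would leave the larger acceptor coefficient on C7. The forecaster thought that this orbital matching would slightly prefer the C8-C7 pairing. The forecaster reasoned that the same path would also bring the vinyl and ethoxymethyl groups together in the tightening ring. The forecaster judged that the polarization would be weak and that this meeting of the two groups would carry the decision. The forecaster expected that the path joining C1 to C7 and C8 to C2 would have the lower barrier, and that its advantage would be narrow.

The level is ωB97M-V/def2-TZVP//B3LYP-D3(BJ)/def2-SVP in the gas phase, the energies are given in electronic energy and a barrier is counted from the separated molecules, unless something else is named. On the ranking of the two barriers, the blind forecast that the substituted carbon at unsubstituted carbon path would have the lower barrier holds: the barrier in electronic energy above the separated molecules at ωB97M-V/def2-TZVP//B3LYP-D3(BJ)/def2-SVP in the gas phase on the substituted carbon at unsubstituted carbon path, -1.5 kcal/mol, is lower than that on the substituted carbon at substituted carbon path, -0.4 kcal/mol. The blind forecast of 1.2 kcal/mol for the gap by which the substituted carbon at unsubstituted carbon path would lie below the other, both barriers taken in electronic energy above the separated molecules at ωB97M-V/def2-TZVP//B3LYP-D3(BJ)/def2-SVP in the gas phase, came out 0.1 kcal/mol too large, which counts as a hit. In the calculation, the barrier in electronic energy above the separated molecules at ωB97M-V/def2-TZVP//B3LYP-D3(BJ)/def2-SVP in the gas phase of the substituted carbon at substituted carbon path lies 1.1 kcal/mol above that of the substituted carbon at unsubstituted carbon path. The substituted carbon at unsubstituted carbon path is favoured over the substituted carbon at substituted carbon path, of the paths computed. Turning to the products, the computed energies give this comparison: the reaction energy in electronic energy between the separate, relaxed molecules of the two sides at ωB97M-V/def2-TZVP//B3LYP-D3(BJ)/def2-SVP in the gas phase on the substituted carbon at unsubstituted carbon path, -84.1 kcal/mol, and that on the substituted carbon at substituted carbon path, -84.5 kcal/mol, are about the same.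

Now the transition states, where on both paths the reacting atoms form a ring of five atoms. Bond orders are Wiberg bond orders in the IAO basis and charges are IAO charges, at B3LYP-D3(BJ)/def2-SVP. The transition state is early in both paths. The two paths are about the same in the mean share of their change in bond order that the two forming bonds have made, the charge on C1 and the charge on C8, all at the transition state. The balance of the two forming bonds comes next: the synchronicity at the transition state of the substituted carbon at substituted carbon path, 0.79, is smaller than that at the transition state of the substituted carbon at unsubstituted carbon path, 0.96. Taking the second path alone, at the transition state of the substituted carbon at unsubstituted carbon path, C8-C2 and C1-C7 are about equally far along.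

The alkyne carbons C2 and C7 are the remaining atoms to compare. The optimised saddle point of the first path carries -0.09 e on C2 at the transition state of the substituted carbon at substituted carbon path and -0.25 e on C7. The saddle point of the second path carries -0.09 e on C2 at the transition state of the substituted carbon at unsubstituted carbon path and -0.26 e on C7.

One check on the barriers remains: the barrier in electronic energy above the separated molecules at B3LYP-D3(BJ)/def2-SVP in the gas phase on the substituted carbon at unsubstituted carbon path, -3.1 kcal/mol, and that on the substituted carbon at substituted carbon path, -2.6 kcal/mol, are about the same.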